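The forecaster saw the drawn structures, the bonds that change, the level, the medium and what was asked, and it saw no number of the calculation. The reaction as drawn is `[C@H]1([C@](C)(C(=C)[C@@H](n2c[c:9]([CH:1]=[CH2:5])c3c2ncnc3N)[C@@H]1O)CO)O.[CH2:6][N:8](C)C>>C[N:8](C)[CH2:6][CH2:5][CH:1][c:9]1c2c(N)ncnc2n(c1)[C@@H]1C([C@@](C)([C@H]([C@H]1O)O)CO)=C`. The change drawn is an addition of a carbon radical to the methylene carbon of a vinyl arene.

In the substrate a vinyl group stands on C9 of the fused ring system: C1 is bonded to C9, and C5 is the methylene end. In the dimethylaminomethyl radical, the radical carbon C6 is bonded to N8. The bond C5-C6 forms, and C5-C1 becomes single. The product is drawn with its unpaired electron on C1.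

The forecaster expected the unpaired electron on C1 to spread into the fused ring, much as in a benzylic radical. The forecaster judged the step clearly exothermic because a carbon-carbon single bond would replace a weaker pi bond. It reasoned that this pointed to an early transition state with a long forming bond. The radical was thought to be less reactive than a plain alkyl radical because the nitrogen lone pair would stabilise it. The forecaster expected little polar help, since it judged the radical nucleophilic and the vinyl group electron-rich. The forecaster thought that the extended pi system should lower the barrier relative to a simple alkene. The forecaster assumed that the remote hydroxyl and amino groups would contribute little directly. The forecaster argued that binding between the two partners should add to the barrier. The forecaster concluded with one value for the barrier, and it concluded with one length for C5-C6 at the saddle.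

The zero is the complex of both partners, in gas-phase electronic energy. Behind both geometries and energies stands OrbMol v2, a neural network potential.

The step faces a 7.8 kcal/mol barrier. The blind forecast of 9.5 kcal/mol for the barrier lies 1.7 kcal/mol over the calculated value. The whole step carries a reaction energy of -22.2 kcal/mol from one end of the path to the other. The start is one located arrangement of the partners, in one conformer, which need not be the lowest.

Now the geometry, beginning with three bonds beside the new one. The calculation gives C5-C1 measuring 1.33 Å at the path's start, C1-C9 at 1.46 Å at the path's reactant end and N8-C6 at 1.38 Å at the path's reactant end. The optimised saddle point shows C5-C1 measuring 1.36 Å at the saddle, C1-C9 at 1.45 Å in the transition state and N8-C6 at 1.38 Å at the saddle point. The computed product has C5-C1 measuring 1.49 Å in the path's last minimum, C1-C9 at 1.39 Å at the product end of the path and N8-C6 at 1.45 Å at the product end. Here the new bond appears as C5-C6 at 1.54 Å at the product end. The forming bond itself shows a C5-C6 separation of 2.31 Å at the saddle. The guess of 2.32 Å for C5-C6 is 0.01 Å longer than the calculated value. The potential stands in for ωB97M-V with def2-TZVPD.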